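The bonds to be made and broken can be read by their atom labels from the drawn reaction: `COCc1ccc([C:2]#[N+:8][S-:9])cc1.Br[C:6]#[CH:5]>>COCc1ccc(-[c:2]2[n:8][s:9][cH:5][c:6]2Br)cc1`. As drawn, from left to right, this step is a 1,3-dipolar cycloaddition of a nitrile sulfide to an alkyne.

Two bonds have to be made, C2-C6 and S9-C5. No bond has to be broken outright: every atom of both starting molecules stays in the product, and nothing leaves. C2-N8 and C6-C5 are each drawn as a triple bond on the left and as a bond inside a ring on the right.

The nitrile sulfide, `COCc1ccc([C:2]#[N+:8][S-:9])cc1`, brings three reacting atoms in a row: C2, N8 and S9. C2 is joined to N8 by the triple bond, and N8 is joined to S9 by a single bond. As drawn, N8 holds a formal positive charge and S9 a formal negative charge. S9 stands at the end of the chain and bears nothing beyond N8. C2 bears a benzene ring, and at the position of that ring opposite C2 stands a methoxymethyl group, a methylene carbon joined to an oxygen that carries a methyl group. The benzene ring and the methoxymethyl group are drawn alike on both sides of the arrow.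

The alkyne, `[CH:5]#[C:6]Br`, is bromoacetylene. Its two carbons, C5 and C6, are joined by the triple bond. C6 bears a bromine atom and C5 bears a hydrogen atom, and the two ends of the alkyne differ. The drawing pairs them in one way: C2 with the bromine-bearing C6, and S9 with the hydrogen-bearing C5.

The product, `COCc1ccc(-[c:2]2[n:8][s:9][cH:5][c:6]2Br)cc1`, has a new five-membered ring, an isothiazole, made of one sulfur, one nitrogen and three carbons. The formal charges on N8 and S9 are gone, C2 bears the benzene ring, C6 the bromine atom and C5 the hydrogen atom.

Counted from the separated molecules; in this class two molecules meet at the saddle point; all at B3LYP-D3(BJ)/def2-SVP, geometries and harmonic frequencies too, as ideal gases at 298.15 K and 1 atm each. Added here are the changes in zero-point energy and thermal enthalpy and the entropy term, which is minus the temperature times the change in entropy. A correction of +10.4 kcal/mol leads from 7.6 kcal/mol in electronic energy to 18.0 kcal/mol in free energy. By itself the entropy term is +10.4 kcal/mol: two molecules that moved freely are one unit at the saddle point, and that motion is now vibration. 337 reactions of the class are counted: their median correction is +12.0 kcal/mol, and four of five run from +10.6 kcal/mol to +13.8 kcal/mol; here it lies under that range. Among these reactions a correction of +12.0 kcal/mol brought the electronic barrier to the one in free energy, within a margin of 1.8 kcal/mol, in at least four cases in five. 7.6 kcal/mol plus 12.0 kcal/mol makes 19.6 kcal/mol; computed: 18.0 kcal/mol; the gap, 1.6 kcal/mol, lies inside the margin; the margin is the longer of that range's two sides from the median, so a reaction beyond the end nearer the median can still lie inside it.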